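Consider the reactant end of the path, before any bond has started to change. The reaction as drawn runs `Fc1cc(F)cc([C:8](=[O:1])/[CH:2]=[CH:7]\[O:5][SiH3:3])c1>>Fc1cc(F)cc(/[C:8]([O:1][SiH3:3])=[CH:2]/[CH:7]=[O:5])c1`. As drawn, from left to right, this step is a 1,5-shift of a silyl group between the two oxygens of a silyl enol ether of a 1,3-dicarbonyl compound.

The reactant reads along one chain of labelled atoms. O1 is doubly bonded to C8, C8 is singly bonded to C2, C2 is doubly bonded to C7, C7 is singly bonded to O5, and O5 carries Si3. At one end of this chain stands a ketone: C8 is its carbonyl carbon, with O1 as its oxygen. At the other end stands the silyl ether oxygen O5. Si3 bears three hydrogens and has O5 as its one other partner, so the silyl group here is the unsubstituted parent group.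

The substituents at the reacting atoms are few. C8 bears, besides O1 and C2, a phenyl ring with a fluorine atom at each of its two meta positions. C2 and C7 each carry one hydrogen and no other group. O1 and O5 carry no hydrogen.

The product has the same chain of atoms with a different set of bonds. Si3 now sits on O1, and O5 has become the oxygen of an aldehyde, with C7 as the aldehyde carbon, still bearing its hydrogen. C8 now carries O1 and the difluorophenyl ring and is doubly bonded to C2, so the silyl enol ether unit has moved to the aryl-bearing end of the chain.

Two bonds to silicon define the step. O1-Si3 forms, and O5-Si3 breaks. The silyl group travels from one oxygen to the other, and the carbon skeleton stays in place.

The bonds of the chain change with it, in the same step. C8-C2 rises to a double bond, and C7-O5 rises to a double bond. O1-C8 drops to a single bond, and C2-C7 drops to a single bond.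

The difluorophenyl ring stays on C8 from one end of the path to the other, and its two fluorine atoms keep their drawn positions.

A bond's progress is the share made of its change in Wiberg bond order from end to end of the path; the energies, electronic, in the gas phase, at B3LYP-D3(BJ)/def2-SVP, count from the minimum at the reactant end of the path. The step has a barrier of 5.9 kcal/mol and a reaction energy of +1.0 kcal/mol. The saddle point in numbers: O1-Si3 1.91 Å (bond order 0.47) and O5-Si3 1.90 Å (bond order 0.47). The 49 steps of its class, computed alike, have a median of 50% for how far the two forming and breaking bonds have come at the saddle point, and eight of ten lie between 49% and 50%; here it is 50% on the mean: this step lies at the upper edge of that span, within a point of its end. Cut in two at their median reaction energy, +0.7 kcal/mol, these steps stand so: the less uphill half has its saddle points at a median of 50%, the other half at 50%: within a point of each other: in this class the two halves do not part; this step is of the more uphill half. From class to class: of the 167 classes computed alike, the third whose median reaction energies are the most downhill (-107.9 kcal/mol to -35.0 kcal/mol) has its classes' saddle points at a median of 26%, the middle third 39%, the third at the uphill end (-7.8 kcal/mol to +38.4 kcal/mol) 51%; this step's class, at +0.7 kcal/mol, is of the last third; for related steps textbooks know this direction, the more downhill the earlier the saddle point, as the Hammond postulate. A next step of this step's class has one point to allow for around the class's median: eight of ten or more of its steps keep within that.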